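`C[CH:1]([C:6](O)=[O:8])[CH:3](NN)[OH:5]`

C1 bears a methyl group, a hydrogen and the acid carbon C6; its neighbour C3 bears a hydrogen, the hydroxyl oxygen O5 and a hydrazinyl group. The step as drawn is `C[CH:1]([C:6](O)=[O:8])[CH:3](NN)[OH:5]>>C[CH:1]=[C:6](O)[OH:8].NN[CH:3]=[O:5]`. In this step, as in every member of its class, a hydrogen-oxygen bond forms, a carbon-carbon bond breaks, a hydrogen-oxygen bond breaks, a carbon-carbon single bond becomes a double bond, a carbon-oxygen single bond becomes a double bond and a carbon-oxygen double bond becomes a single bond; the members are steps that start from one molecule, all from two public data sets and recomputed here. Membership goes by the changing bonds and by which of them share an atom, not by what else the molecule bears; the largest member has 10 non-hydrogen atoms.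

What is the reactant? It is one open-chain molecule, a carboxylic acid with a methyl group on the carbon next to the acid carbon. C3 carries oxygen and nitrogen on the one carbon. C6 carries the double-bonded oxygen O8 and a hydroxyl group of its own.

Which oxygen takes up the hydrogen H5? As drawn, H5 sits on O5, and O5 and O8 are joined through C3, C1 and C6. O8-H5 forms and H5-O5 breaks, and C6-O8 drops to a single bond.

What happens between C1 and C3? C1-C3 breaks, and the one molecule becomes two.

What is new in the two products? In the one, C3-O5 rises to a double bond, which gives formic hydrazide: C3 bears the carbonyl oxygen O5, a hydrogen and the hydrazinyl group. In the other, C6-C1 rises to a double bond: C6 bears two hydroxyl groups, one of them O8 with the former H5, and C1 bears the methyl group and a hydrogen.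

What shape do the reacting atoms take? At the saddle point they form a ring of six atoms.

The two barriers are taken from the minimum at the reactant end of the path; one level serves throughout, B3LYP-D3(BJ)/def2-SVP, for geometries and harmonic frequencies too; free energies are for an ideal gas at 1 atm, 298.15 K; in this class one molecule passes through the saddle point. The Gibbs free energy of activation is the electronic barrier plus the changes in zero-point energy and thermal enthalpy, plus the entropy term, which is minus the temperature times the change in entropy. This step has an electronic barrier of 23.8 kcal/mol; in free energy it stands at 19.5 kcal/mol: a correction of -4.3 kcal/mol. Counted over 31 of the class's steps, the correction has a median of -3.6 kcal/mol; the middle four fifths reach from -4.3 kcal/mol to -1.4 kcal/mol; the step told here lies at the lower end of that range. With 3.6 kcal/mol taken off, the electronic barrier met the barrier in free energy within 2.2 kcal/mol in at least four of five counted steps; the same serves for a further step of the class. For this step the median correction gives 20.2 kcal/mol, the computed barrier 19.5 kcal/mol: a gap of 0.7 kcal/mol, inside the margin.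

How often such an estimate holds was counted on some computed cases of the class; for further cases it may hold less often.

B3LYP-D3(BJ)/def2-SVP puts this step's electronic barrier too low: on the same geometries ωB97M-V/def2-TZVP gives 31.4 kcal/mol.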